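Exam question: in the step `[F:4][C:3][Cl:7].CC(C)(C)[SiH3:6]>>CC(C)(C)[SiH2:6][C@@H:3]([F:4])[Cl:7]`, how far has each bond at the reacting atoms come at the transition state, and how high is the climb to it?

As drawn, from left to right, this step is an insertion of a singlet carbene into the Si-H bond of a hydrosilane.

Partner A is `[F:4][C:3][Cl:7]`, which bears C3, F4 and Cl7, and partner B is `CC(C)(C)[SiH3:6]`, which bears Si6 and H6.

The answer starts from the drawn structures. In partner A, C3 carries F4 and Cl7 and nothing else. In partner B, Si6 carries a tert-butyl group and three hydrogens, and H6 is one of those three. In the product, C3 has four neighbours: F4, Cl7, Si6 and the former H6. Si6 keeps the tert-butyl group and two hydrogens. Two bonds form, C3-Si6 and C3-H6, and one breaks, Si6-H6. H6 therefore has to pass from silicon to carbon, and C3 has to take up silicon as well.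

That leaves several questions. What shape does the structure take at the saddle point? Which partner gives electrons to the other? What does it cost to bend each partner into that shape?

Take the geometry. The calculation locates a saddle point with a single imaginary frequency of 289i cm-1. What moves in that mode? Of the stretching of the three forming and breaking bonds in the imaginary mode, C3-H6 makes up 73%. The optimised structure there has 2.24 Å for C3-Si6 and 1.81 Å for C3-H6 and 1.55 Å for Si6-H6 at the transition state. The ends of the path stand beside these values with Si6-H6 at 1.50 Å at the reactant end of the path, and then C3-Si6 at 1.92 Å at the product end of the path and C3-H6 at 1.10 Å.

How far has each bond come? Here bond orders are Wiberg bond orders in the IAO basis and charges are IAO charges, at B3LYP-D3(BJ)/def2-SVP. The forming bonds show a C3-Si6 bond order of 0.39 at the transition state and a C3-H6 bond order of 0.30, and the breaking bond shows an Si6-H6 bond order of 0.63. The two halogens on C3 are bound with an F4-C3 bond order of 1.10 and a C3-Cl7 bond order of 1.12. Put as progress, C3-Si6 has made 45% of its change in bond order, and C3-H6 has made 31% of its change in bond order. For the bond that breaks, Si6-H6 has made 33% of its change in bond order. At the transition state, Si6-H6 and C3-H6 are about equally far along. Across all three, the three forming and breaking bonds have made 36% of their change in bond order on average at the transition state, with a synchronicity of 0.88 at the transition state.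

Where between reactant and product does this point lie? This is an early transition state. As for the course of the path, along the path the bonds change in one stage.

Which partner gives electrons? In the calculation, partner B has given up 0.13 e of charge at the transition state, and partner A has taken up 0.13 e of charge at the transition state. At the silicon end there is Si6 with a charge of 0.61 e at the reactant end of the path, and then Si6 with a charge of 0.70 e at the transition state. On the orbital side, the gap from the HOMO of partner B to the LUMO of partner A at B3LYP-D3(BJ)/def2-SVP, 4.7 eV, is smaller than the gap from the HOMO of partner A to the LUMO of partner B at B3LYP-D3(BJ)/def2-SVP, 8.4 eV.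

Energies come next: unless the sentence names something else, read every energy as electronic energy at ωB97X-D/def2-TZVP on geometries from B3LYP-D3(BJ)/def2-SVP in the gas phase and every barrier as measured from the complex of the two partners.

What does the shape cost each partner? On this question, the electronic distortion energy of partner A at B3LYP-D3(BJ)/def2-SVP in the gas phase, 0.3 kcal/mol, is smaller than that of partner B, 6.6 kcal/mol. Set against that cost is an electronic interaction energy of -3.7 kcal/mol between the two distorted partners at the transition state at B3LYP-D3(BJ)/def2-SVP in the gas phase.

How high is the climb? The step has a barrier of 8.8 kcal/mol at ωB97X-D/def2-TZVP//B3LYP-D3(BJ)/def2-SVP in the gas phase, in electronic energy, above the complex of the two partners.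

Where does the step end? The computed path closes with a reaction energy of -67.5 kcal/mol at ωB97X-D/def2-TZVP//B3LYP-D3(BJ)/def2-SVP in the gas phase, in electronic energy, between the minima at the two ends of the path.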